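`CC(C)[N+:6]([B-:7](F)(F)[CH2:4][CH:8]=[CH2:9])=[CH2:5]>>CC(C)[N:6]([B:7](F)F)[CH2:5][CH2:9][CH:8]=[CH2:4]`

`CC(C)(C)[N+:6]([B-:7](F)(F)[CH2:4][CH:8]=[CH2:9])=[CH2:5]>>CC(C)(C)[N:6]([B:7](F)F)[CH2:5][CH2:9][CH:8]=[CH2:4]`

The two reactions drawn here belong to one class: read from left to right, each is a transfer of the allyl group from boron to the imine carbon within the adduct of an allylborane with an imine, over a ring of six, giving an aminoborane.

The single change between the two structures is the group on N6: an isopropyl group in the isopropyl member, a tert-butyl group in the tert-butyl member. The rest of the drawing is the same in both. Each reactant carries two formal charges, a positive one on N6 and a negative one on B7, and these two atoms are bonded to each other. N6 is also double-bonded to the methylene carbon C5. B7 bears two fluorine atoms and the allyl group, attached through C4; within that group C8 is the middle carbon and C9 the terminal methylene carbon, joined to C8 by a double bond. In both reactions C9-C5 forms and C4-B7 breaks, over a ring of the six atoms B7, N6, C5, C9, C8 and C4. C8-C4 rises to a double bond, while C9-C8 and N6-C5 each drop to a single bond. The varied group sits on N6, which keeps its three neighbours; N6 stands next to C5, the atom that gains a bond to carbon, and next to B7, the atom that loses one. Each product is neutral as drawn: N6 carries the unchanged group from its reactant, B7 with its two fluorine atoms, and a four-carbon chain running through C5, C9 and C8 to C4, with the double bond now between C8 and C4.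

The two barriers have the same kind of zero: the reactant at its lowest located minimum; the geometries come from B3LYP-D3(BJ)/def2-SVP for both levels; which barrier is the lower is said only for gaps over 1.0 kcal/mol; all barriers here are electronic energies in the gas phase.

The isopropyl member's barrier stands at 15.5 kcal/mol and the tert-butyl member's at 17.7 kcal/mol at M06-2X/def2-TZVP; the gap is 2.2 kcal/mol, and the lower barrier is the isopropyl member's.

At ωB97M-V/def2-TZVP the barrier is 16.8 kcal/mol for the isopropyl member and 18.6 kcal/mol for the tert-butyl member: the two lie 1.8 kcal/mol apart, and the isopropyl member has the lower barrier.

Between M06-2X/def2-TZVP and ωB97M-V/def2-TZVP the two barriers move by +1.3 kcal/mol (the isopropyl member) and +0.9 kcal/mol (the tert-butyl member); the gap, the tert-butyl member's barrier less the isopropyl member's, goes from +2.2 kcal/mol to +1.8 kcal/mol: a move of 0.4 kcal/mol.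

With 101 pairs of 97 reactions of this class counted, 0.9 kcal/mol is the median size of a barrier's move and 0.2 kcal/mol that of a gap's; eight of ten gaps move by 0.4 kcal/mol or less; counted over the 78 pairs whose gap is called at M06-2X/def2-TZVP: the same order at ωB97M-V/def2-TZVP in 76, the other order in none, too close to call in 2; the count takes in this pair too.

As for a further pair of this class, what the gap is at M06-2X/def2-TZVP serves as the estimate at ωB97M-V/def2-TZVP, and eight of ten stay within 0.4 kcal/mol of that; against a gap's 0.2 kcal/mol, a barrier's own median move is 0.9 kcal/mol: twice as much or more; what is counted is what the change of level does to a pair's gap, not the error of either level.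

Here the gap moves by 0.4 kcal/mol, which is within the allowance of 0.4 kcal/mol; the pair's order holds: the isopropyl member has the lower barrier at M06-2X/def2-TZVP and at ωB97M-V/def2-TZVP.

How often such an estimate holds was counted on some computed cases of the class; for further cases it may hold less often.

The members are compared by their boat transition states, and the chair ones are left out.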